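Question: in the step `Clc1cccc(-c2cn[c:2]([N:4]=[N+:3]=[N-:6])[n:8]c2)c1>>Clc1cccc(-c2cn[c:2]3[n:4][n:3][n:6][n:8]3c2)c1`, which bonds change, and how high is the barrier of the step at its one saddle point?

On the left, C2 is a carbon of the six-membered ring, and it carries the azide group through N4. The azide is a chain of three nitrogens, N4, N3 and N6, drawn with a formal positive charge on the middle atom N3 and a formal negative charge on the terminal atom N6. C2 stands between the two nitrogens of the ring, and one of them is N8, which carries neither a hydrogen nor a substituent. The ring carbon opposite C2 bears the aryl group, a phenyl ring with chlorine meta to the bond between the two rings. This aryl group is bonded to none of the labelled atoms, and the drawn change touches neither it nor the chlorine.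

On the right, the formal charges are gone. N6 is now joined to N8, so the azide chain has closed back onto the ring through C2. Both sides hold the same atoms: the step is an isomerisation, one molecule closing on itself with no partner. The product has a five-membered ring of four nitrogens and one carbon, fused to the six-membered ring, and the two rings share one carbon and one nitrogen. N8-N6 forms as the one new bond, and no bond breaks as drawn. C2-N4, a single bond on the left, gains double-bond character on the right, and N4-N3, a double bond on the left, drops to a single bond in the product's Kekulé form. That settles the drawn bonds, and the height of the barrier comes next.

Each number in a solvent rests on single points at the gas-phase geometries, in electronic energy at B3LYP-D3(BJ)/def2-SVP, and is set against the gas phase; the barrier is counted from the minimum at the reactant end of the path; up to 0.5 kcal/mol counts as about the same. The calculation finds for this ring closure a barrier of 25.0 kcal/mol in the gas phase. With the conductor-like model, acetonitrile lowers the barrier by 2.1 kcal/mol; toluene lowers it by 1.1 kcal/mol. With SMD, acetonitrile lowers the barrier by 3.0 kcal/mol; toluene lowers it by 1.7 kcal/mol. Between the conductor-like model and SMD the barrier differs most for acetonitrile: by 0.9 kcal/mol, SMD's being the lower. The charges are IAO charges. The labelled atoms are C2, the ring carbon bearing the azide, N4, N3 and N6, the three azide nitrogens, and N8, the ring nitrogen beside C2; at them N8-N6 forms, C2-N4 gains double-bond character, N4-N3 drops in order as drawn and the bond order of N3-N6 changes. Signs aside, the labelled atoms bear 0.38 e less charge at the transition state than at the reactant end of the path. Take 100 steps computed alike whose labelled atoms bear over 0.10 e less charge, signs aside, at the transition state: acetonitrile in the conductor-like model lowers the barrier in 31 of them, leaves it about the same in 36 and raises it in 33; this step is among the 31 with the lower barrier; in SMD acetonitrile lowers this step's barrier.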